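Notes to self on this one, structures first. The reaction as drawn: `C1CC12[CH:5]=[CH:4][CH:3]=[CH:8]2.Fc1cccc([CH:2]=[O:1])c1>>Fc1cccc([C@H:2]2[C@H:5]3C4(CC4)[C@H:8]([CH:3]=[CH:4]3)[O:1]2)c1`. In the ring molecule, C5 and C8 are the two ends of the diene, and each sits right next to the spiro carbon that carries the cyclopropane. In the aldehyde, C2 is the carbonyl carbon and bears the aryl ring with its meta fluorine, and O1 is the carbonyl oxygen. The new bonds are C5-C2 and C8-O1. C5-C4 drops to a single bond, C3-C8 drops to a single bond, and C2-O1 drops to a single bond, while C4-C3 rises to a double bond. At the transition state the reacting atoms form a ring of six atoms, on the exo path.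

The step drawn here, read from left to right, is a hetero-Diels-Alder reaction of a diene with a heterodienophile.

From these structures one would expect a plain aldehyde carbonyl to be a weak partner for a hydrocarbon diene with no acid on the oxygen. The meta fluorine should add only a mild pull on C2. The aryl group should also lose its conjugation with the carbonyl as C2 pyramidalizes. The forecaster judged the ring diene to be good and preorganized. For the end of the step, the forecaster argued that the strong carbonyl pi bond would leave far less to gain than an alkene partner would. The lost conjugation and the bicyclic framework should cost more on top. The spiro cyclopropane on the one-carbon bridge should add a further charge, but the step should still run downhill.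

Now for energies: unless something else is named, barriers are counted from the separated molecules and given in electronic energy, in the gas phase, at ωB97M-V/def2-TZVP//B3LYP-D3(BJ)/def2-SVP. The calculation gives a 23.3 kcal/mol barrier above the separated molecules, in electronic energy at ωB97M-V/def2-TZVP//B3LYP-D3(BJ)/def2-SVP in the gas phase. On the climb itself: the blind forecast of 25.0 kcal/mol for the barrier in electronic energy above the separated molecules at ωB97M-V/def2-TZVP//B3LYP-D3(BJ)/def2-SVP in the gas phase proved 1.7 kcal/mol too high, which counts as a hit.

Where does the count start, though? The same saddle point has a 30.0 kcal/mol barrier above the complex of the two partners, in electronic energy at ωB97M-V/def2-TZVP//B3LYP-D3(BJ)/def2-SVP in the gas phase. Counted from the complex of the two partners the barrier in electronic energy at B3LYP-D3(BJ)/def2-SVP in the gas phase is 8.8 kcal/mol higher than counted from the separated molecules. One caution: in a basis of this size each partner borrows the other's basis functions once the two are close, which lowers the complex and the transition state by a few kcal/mol against the separated molecules (basis-set superposition).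

Next, the same geometries under other methods: the barrier in electronic energy above the separated molecules in the gas phase, always with the saddle point and the minima on both sides as optimised at B3LYP-D3(BJ)/def2-SVP, comes to 20.6 kcal/mol at B3LYP-D3(BJ)/def2-SVP, 23.2 kcal/mol at M06-2X/6-311+G(d,p), 24.9 kcal/mol at M06-2X/def2-TZVP and 23.3 kcal/mol at ωB97M-V/def2-TZVP. Taken as shifts, from B3LYP-D3(BJ)/def2-SVP to M06-2X/6-311+G(d,p)//B3LYP-D3(BJ)/def2-SVP the barrier, counted from the separated molecules, rises by 2.6 kcal/mol; both barriers are in electronic energy in the gas phase. Likewise, from B3LYP-D3(BJ)/def2-SVP to M06-2X/def2-TZVP//B3LYP-D3(BJ)/def2-SVP the barrier, counted from the separated molecules, rises by 4.3 kcal/mol; both barriers are in electronic energy in the gas phase.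

Last, where the step leads. The step comes with a -6.3 kcal/mol reaction energy between the separate, relaxed molecules of the two sides, in electronic energy at ωB97M-V/def2-TZVP//B3LYP-D3(BJ)/def2-SVP in the gas phase. The blind forecast of -9.0 kcal/mol for the reaction energy in electronic energy between the separate, relaxed molecules of the two sides at ωB97M-V/def2-TZVP//B3LYP-D3(BJ)/def2-SVP in the gas phase proved 2.7 kcal/mol too low. The path shows a 0.7 kcal/mol reaction energy between the minima at the two ends of the path, in electronic energy at ωB97M-V/def2-TZVP//B3LYP-D3(BJ)/def2-SVP in the gas phase. The same path also shows a 6.5 kcal/mol reaction energy between the minima at the two ends of the path, in electronic energy at B3LYP-D3(BJ)/def2-SVP in the gas phase.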